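The bonds to make and break, read straight off `CC(=O)[N-:3][N+:2](C)=[CH2:9].C/[CH:6]=[CH:4]/C=O>>CC(=O)[N:3]1[N:2](C)[CH2:9][C@H:6](C)[C@H:4]1C=O`: C9-C6 and N3-C4 are the two new bonds, and the two that change by order alone are C9-N2, which drops to a single bond, and C6-C4, which drops to a single bond. As drawn, from left to right, this step is a 1,3-dipolar cycloaddition of an azomethine imine to an alkene.

Now the partners, atom by atom, for later me. The azomethine imine is the chain N3, N2, C9. N3 carries the formal negative charge and an acetyl group. N2 carries the formal positive charge and a methyl group, and it is double-bonded to C9. C9 is a plain methylene end, with two hydrogens and no substituent. The nitrogen-nitrogen bond joins N3 to N2 and stays in place.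

The alkene is a four-carbon aldehyde, drawn trans. C6 is the alkene carbon with the methyl group, and C4 is the alkene carbon with the formyl group, so a carbonyl stands directly next to a reacting atom. Each of these two carbons has one hydrogen.

Pairing the ends as drawn: C9-C6 forms between the methylene end and the methyl-bearing carbon, and N3-C4 forms between the acylated nitrogen and the formyl-bearing carbon.

What each atom looks like in the product: N3 is neutral and bonded to the acetyl carbon, N2 and C4. N2 is neutral too and bonded to its methyl group, N3 and C9. C9 is now a methylene between N2 and C6. C6 keeps its methyl group and its hydrogen, and C4 keeps its formyl group and its hydrogen. The acetyl group on N3 and the formyl group on C4 come through unchanged as drawn, and so do the two methyl groups.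

The product has a five-membered ring of two nitrogens and three carbons. Going round it from N3: N2, C9, C6, C4, and back to N3. C6 and C4 are stereocentres in the product. The transition state of this step is exo, with the formyl group s-cis to the reacting C6-C4 double bond.

How far a bond has come means the share that it has made of its change in Wiberg bond order between the path's two ends; energies are electronic, at B3LYP-D3(BJ)/def2-SVP, in the gas phase, counted from the complex of the two partners. The step has a barrier of 8.6 kcal/mol and a reaction energy of -30.3 kcal/mol. The saddle point in numbers: C9-C6 2.06 Å (bond order 0.45) and N3-C4 2.42 Å (bond order 0.21). 34%: so far, on the mean, the two forming bonds have come at the saddle point; over 120 steps of the class, computed alike, the median is 31%, and the middle eight tenths run from 27% to 34%: this step lies at the upper edge of that span. Cut in two at their median reaction energy, -37.5 kcal/mol, these steps part so: the more downhill half has its saddle points at a median of 31%, the other half at 32%: in this class the two halves do not part clearly; this step is of the less downhill half. Three classes computed alike, in the order of their median reaction energies, each with that median and with the median of how far the bonds have come at its saddle points: this step's own class, 120 steps: -37.5 kcal/mol, 31%; 165 steps of the kind a hetero-Diels-Alder reaction of a heterodiene with an alkene: -29.0 kcal/mol, 35%; 49 steps of the kind a loss of carbon monoxide from a pyrrole-2,3-dione to an imidoylketene: +39.7 kcal/mol, 75%. At the more reliable ωB97M-V/def2-TZVP the median reaction energy for the loss of carbon monoxide from a pyrrole-2,3-dione to an imidoylketene would be about +31 kcal/mol in place of +39.7 kcal/mol.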